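`C[C:5]([C-:6](C#N)[N+:8](c1cc(F)cc(F)c1)=[CH2:3])=[O:9]`

C3-O9 forms and the drawing has no bond that breaks outright, so there is one new bond to watch: `C[C:5]([C-:6](C#N)[N+:8](c1cc(F)cc(F)c1)=[CH2:3])=[O:9]>>C[C:5]1=[C:6](C#N)[N:8](c2cc(F)cc(F)c2)[CH2:3][O:9]1`.

The step drawn here, read from left to right, is a ring closure of an acyl azomethine ylide to a 4-oxazoline.

Reading the left side: C3 is a methylene end, double-bonded to N8, and N8 carries the positive formal charge and the difluorophenyl ring. N8 is also bonded to C6, which carries the negative formal charge and the cyano group. C6 is bonded to C5, and C5 holds a methyl group and the carbonyl oxygen O9. So C3 and O9 are the two ends of a chain of five atoms: C3, N8, C6, C5, O9. On the right side those five atoms make a five-membered ring, and both formal charges are gone. The drawing changes three more bonds: N8-C3 drops to a single bond, C5-O9 drops to a single bond, and C6-C5 rises to a double bond.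

A note for later: the charges are IAO charges and the bond orders are of Wiberg's kind, in the IAO basis, at B3LYP-D3(BJ)/def2-SVP.

Open questions. How long is C3-O9 at the saddle point, and how far has it come? Where do the three other bonds stand there? What happens to the charge on each end of the chain?

The optimised saddle structure has C3-O9 at 2.11 Å at the transition state, set against C3-O9 at 1.43 Å at the product end of the path. This structure has a bond order of 0.33 for C3-O9 at the transition state, and C3-O9 has made 27% of its change in bond order. The saddle point is early.

And the other three bonds? The calculation has a bond order of 1.30 for C6-C5 at the transition state, a bond order of 1.43 for N8-C3 and a bond order of 1.50 for C5-O9.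

Now the two ends of the chain. The methylene end starts with a charge of -0.19 e on C3 at the reactant end of the path and then has a charge of -0.04 e on C3 at the transition state. The oxygen end starts with a charge of -0.47 e on O9 at the reactant end of the path and then has a charge of -0.44 e on O9 at the transition state.

Energies next, and the convention for all of them: unless the sentence names something else, read every energy as free energy (low modes after Grimme, 1 M) at ωB97M-V/def2-TZVP on geometries from B3LYP-D3(BJ)/def2-SVP in the gas phase and every barrier as measured from the reactant at its lowest located minimum.

How high is the climb to this saddle point? The calculation puts it at a barrier of 5.2 kcal/mol at ωB97M-V/def2-TZVP//B3LYP-D3(BJ)/def2-SVP in the gas phase, in free energy (low modes after Grimme, 1 M), above the reactant at its lowest located minimum.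

Where does the step end? The ring closes with a -12.2 kcal/mol reaction energy at ωB97M-V/def2-TZVP//B3LYP-D3(BJ)/def2-SVP in the gas phase, in free energy (low modes after Grimme, 1 M), between the reactant and the product, each at its lowest located minimum.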